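`[H]/N=[C:8](\[N:1]=[C:4](N)N)[NH2:7]`

Which atoms does this step rearrange, and what barrier does it carry?

Begin with the ring of atoms in which the bonds change: at the saddle point the four reacting atoms N1, C4, N7 and C8 make up that ring, and the drawn reaction labels each of them: `[H]/N=[C:8](\[N:1]=[C:4](N)N)[NH2:7]>>N=[C:8]=[N:1][C:4](N)(N)[NH2:7]`. The bonds that change in this step: a carbon-nitrogen bond forms, a carbon-nitrogen bond breaks, a carbon-nitrogen single bond becomes a double bond and a carbon-nitrogen double bond becomes a single bond; the members of its class, steps that start from one molecule, drawn from a public data set and recomputed here, share this pattern. The class takes in which changing bonds share an atom and leaves out all else in a structure; in size the members go up to 10 non-hydrogen atoms.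

The reactant is one open molecule, with two carbons linked through N1, which bears no hydrogen. C4 carries a double bond to N1 and two amino groups. C8 carries a single bond to N1, a double bond to an imino nitrogen with one hydrogen, and the amino group N7. Both carbons have three nitrogen neighbours, and the molecule holds five nitrogens in all. Between the two carbons, C8-N7 breaks and C4-N7 forms. C4-N1 drops to a single bond, and C8-N1 rises to a double bond. The product is a carbodiimide: C4 now bears three amino groups and a single bond to N1, and C8 bears two double bonds, one to N1 and one to the imino nitrogen.

Both barriers count from the minimum at the reactant end of the path, at B3LYP-D3(BJ)/def2-SVP in the gas phase, with geometries and harmonic frequencies of that level; in this class one molecule passes through the saddle point. The zero-point energy is the vibrational energy left at absolute zero; the saddle point's share less the starting point's is added to the electronic barrier. This step has an electronic barrier of 53.8 kcal/mol; with zero-point energy it stands at 51.4 kcal/mol: a correction of -2.4 kcal/mol. Over 99 counted steps of the class: a median correction of -1.6 kcal/mol, -2.5 kcal/mol to -0.8 kcal/mol for four in five; this step's correction lies inside that range. The rule to carry over: electronic barrier less 1.6 kcal/mol gives the barrier with zero-point energy, within 0.9 kcal/mol for at least four in five counted steps. On this step the rule predicts 52.2 kcal/mol, the calculation finds 51.4 kcal/mol, 0.8 kcal/mol away, inside the margin.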